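`[Br:7][C@H:8]1[CH2:4][CH2:6][CH2:1][C@@H:9]([CH:3]1[CH2:5]Oc1c(cccc1)CCC(O)=O)[Br:2]`

The molecule has a benzene ring and a cyclohexane ring, joined by a bridge made of an ether oxygen and the methylene carbon C5. It is drawn here: `[Br:7][C@H:8]1[CH2:4][CH2:6][CH2:1][C@@H:9]([CH:3]1[CH2:5]Oc1c(cccc1)CCC(O)=O)[Br:2]`. The oxygen sits on the benzene ring, and C5 is bonded to C3 of the cyclohexane ring. On the benzene carbon beside the oxygen stands a propanoic acid chain, which ends in a carboxylic acid group and lies outside the moving part. The origin of energies and geometries is OrbMol v2 (a neural network potential). The moving part is the saturated ring itself, read round as C3-C9-C1-C6-C4-C8 and back to C3. No bond forms or breaks: this is a cyclohexane ring passing out of its chair. C3 carries the arm leading through C5 to the oxygen, and its ring neighbours C9 and C8 carry Br2 and Br7, one on either side of that arm. C1, C6 and C4 are plain methylene carbons, bearing only hydrogen. The drawing fixes the configuration at C8 and C9 but leaves the shape of the ring open. Which chair is the start, with which groups axial and which equatorial? Must that chair be the better of the ring's two chairs? What form does the ring reach, and how deeply does it pucker on the way? What does the passage cost? The answers now follow in turn. The chair is the one in which C5 on C3 is axial, Br2 on C9 is axial and Br7 on C8 is equatorial. A chair with an axial group need not be the lower of the ring's two chairs. The two minima are a chair and a boat-like form. The ring's puckering amplitude goes from 0.55 Å in the chair to 0.57 Å at the top of the barrier and to 0.77 Å in the boat-like form. The potential stands in for ωB97M-V/def2-TZVPD. The energies follow the same path, from the chair over the top of the barrier to the boat-like form. Gas-phase electronic energy is meant, measured from the starting minimum, save where noted. The ring passes over a 10.8 kcal/mol barrier in electronic energy. The path was followed from a single initial conformer. The same crossing costs 10.9 kcal/mol as the free energy of activation at 298 K (low modes after Grimme). The end lies 5.6 kcal/mol above the start in electronic energy. In free energy at 298 K, the end minus the start is 5.2 kcal/mol. The boat-like form faces a return barrier of 5.2 kcal/mol in electronic energy. This is the first leg of a ring inversion; the way on to the other chair was not computed.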